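`COc1ccc(/[CH:5]=[CH:4]\[CH2:7][O:2][C:3](C(F)(F)F)=[NH:6])cc1`

A para-methoxyphenyl group sits on C5 and a trifluoromethyl group on C3 in the step `COc1ccc(/[CH:5]=[CH:4]\[CH2:7][O:2][C:3](C(F)(F)F)=[NH:6])cc1>>COc1ccc([C@H:5]([CH:4]=[CH2:7])[NH:6][C:3](C(F)(F)F)=[O:2])cc1`. The step drawn here, read from left to right, is a [3,3]-sigmatropic rearrangement of an allylic imidate to an amide (the Overman type). In the reactant, C5 and C4 are the two carbons of a double bond drawn cis, and each bears one hydrogen. C5 carries the aryl ring, whose methoxy group stands para to C5, and C4 carries the methylene carbon C7. C7 bears two hydrogens and is bonded to O2, the single-bonded oxygen of the imidate. C3 is bonded to O2, to the trifluoromethyl group and, by a double bond, to N6, and N6 carries one hydrogen. The reacting atoms form a chain that runs N6, C3, O2, C7, C4, C5, and its two ends, N6 and C5, are unbonded in the reactant. Along this chain one bond forms and one breaks: N6-C5 is the new bond, and O2-C7 breaks. Of the remaining four bonds, C3-O2 rises to a double bond and C7-C4 rises to a double bond, while N6-C3 drops to a single bond and C4-C5 drops to a single bond. At the saddle point the six reacting atoms form a ring with a chair shape. The product is a trifluoroacetamide: C3 now bears the carbonyl oxygen O2, and N6 is an amide nitrogen that keeps its hydrogen. C5 is now a stereocentre bearing the aryl ring, one hydrogen, N6 and a vinyl group whose terminal carbon is C7. Electronic energies in the gas phase, barriers from the reactant at its lowest located minimum; both levels on geometries from B3LYP-D3(BJ)/def2-SVP. This step's barrier reads 31.0 kcal/mol at B3LYP-D3(BJ)/def2-SVP and 35.9 kcal/mol at ωB97M-V/def2-TZVP, a move by +4.9 kcal/mol. That move has a median of +5.4 kcal/mol in its class (92 steps computed alike) and runs from +4.3 kcal/mol to +6.4 kcal/mol in eight of ten: this step lies inside that span. Add the class's median to a barrier at B3LYP-D3(BJ)/def2-SVP: in eight of ten or more of these steps the sum lay within 1.1 kcal/mol of the barrier at ωB97M-V/def2-TZVP; on a next step of the class allow for as much. For this step too the sum came within the allowance: 36.4 kcal/mol, 0.5 kcal/mol from its barrier at ωB97M-V/def2-TZVP; taken as it is, the barrier at B3LYP-D3(BJ)/def2-SVP misses that at ωB97M-V/def2-TZVP by 4.9 kcal/mol; this step is one of the 92 steps counted.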